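`O=C(C(F)(F)F)/[CH:2]=[S+:5]/[O-:6].COC(=O)[C:1]#[C:4]C(F)(F)F`

Student: How do I read this step from the two structures alone, going from the reactants to the ring?

Tutor: Start with the bonds. Two bonds have to be made, C2-C4 and O6-C1, and the drawing shows none lost outright. C2-S5 drops to a single bond. C4-C1 is a triple bond in the alkyne and a double bond in the ring. Here is the step as drawn, with the atoms labelled: `O=C(C(F)(F)F)/[CH:2]=[S+:5]/[O-:6].COC(=O)[C:1]#[C:4]C(F)(F)F>>COC(=O)[C:1]1=[C:4](C(F)(F)F)[C@@H:2](C(=O)C(F)(F)F)[S:5][O:6]1`.

The step drawn here, read from left to right, is a 1,3-dipolar cycloaddition of a sulfine (a thiocarbonyl oxide) to an alkyne.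

This sulfine has two forms, and this step starts from the one with the larger group on carbon across from the oxygen; its barrier and reaction energy count from that form alone.

Now read the partners atom by atom. In `O=C(C(F)(F)F)/[CH:2]=[S+:5]/[O-:6]`, C2 carries one hydrogen and the trifluoroacetyl group, and it is doubly bonded to S5, which bears the formal positive charge. O6 is bonded to S5 and bears the formal negative charge. In `COC(=O)[C:1]#[C:4]C(F)(F)F`, C1 carries the ester group and C4 carries the trifluoromethyl group, so neither alkyne carbon has a hydrogen. The product `COC(=O)[C:1]1=[C:4](C(F)(F)F)[C@@H:2](C(=O)C(F)(F)F)[S:5][O:6]1` has a five-membered ring. In that ring C1 is bonded to O6 and C4 to C2, and S5 links C2 and O6. The carbon end of the sulfine has gone to the carbon with the trifluoromethyl group, and the oxygen end to the carbon with the ester group. C2 keeps its hydrogen and its trifluoroacetyl group, and S5 and O6 carry no formal charge in the ring.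

Before any energy, note the setting, unless another is named: electronic energy, B3LYP-D3(BJ)/def2-SVP, the gas phase, with a barrier measured from the complex of the two partners. The charges are IAO charges and the bond orders are of Wiberg's kind, in the IAO basis.

Look at C2 and C4, and at O6 and C1, on the calculated path. The point at 3% of the stretch of the path in which the bonds change has an electronic energy at B3LYP-D3(BJ)/def2-SVP in the gas phase of 9.0 kcal/mol above the complex of the two partners, with 2.65 Å for C2-C4 (bond order 0.07), 2.55 Å for O6-C1 (0.06).

Where does the transition state lie? 41% of the stretch of the path in which the bonds change lies before the transition state.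

How high is the barrier there? In the calculation, the step has a barrier that comes to 16.3 kcal/mol above the complex of the two partners, in electronic energy at B3LYP-D3(BJ)/def2-SVP in the gas phase, and beside it stands a barrier that comes to 23.9 kcal/mol above the complex of the two partners, in electronic energy at ωB97M-V/def2-TZVP//B3LYP-D3(BJ)/def2-SVP in the gas phase.

How far have the bond changes come at that transition state? Judged by how far the bond changes have come at the transition state, 30% on average (under 40% early, over 60% late), the transition state is early; the per cent of the stretch says where it lies on the way, which is another measure. The path runs in one stage.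

Look again at C2 and C4, and at O6 and C1. The point at 99% of the stretch of the path in which the bonds change has an electronic energy at B3LYP-D3(BJ)/def2-SVP in the gas phase of 32.8 kcal/mol below the complex of the two partners, with 1.58 Å for C2-C4 (bond order 0.95), 1.38 Å for O6-C1 (1.05).

The path goes on beyond the point at 99% of that stretch: the energy there is still 25.1 kcal/mol above the minimum at the product end of the path. The calculation gives the step a -57.9 kcal/mol reaction energy between the minima at the two ends of the path, in electronic energy at B3LYP-D3(BJ)/def2-SVP in the gas phase. Oxidised sulfur needs a larger basis than def2-SVP. B3LYP-D3(BJ)/def2-SVP puts this step's reaction energy too low: on the same geometries ωB97M-V/def2-TZVP gives -50.1 kcal/mol.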